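Question: the dimethylboryl group of `C[B:3](C)[C@@H:7]1[CH:6]=[CH:4][CH:1]=[C:9]1c1ccc(C#N)cc1` can shift along the ring in two directions; how high is the barrier of each shift, and what tells the two transition states apart?

Both paths start from one structure, a five-membered carbon ring with two double bonds. The ring carbon C7 carries a hydrogen and the dimethylboryl group, whose boron is B3. C7 has two ring neighbours: C9, which bears the cyanophenyl group, and C6, which bears a hydrogen. C6-C4 and C1-C9 are the double bonds as drawn, and C1-C4 is the single bond between them. On either path B3-C7 breaks, the boron moves to a neighbouring ring carbon, and C1-C4 rises to a double bond. On each path one bond to boron forms and one breaks. The two methyl groups stay on boron throughout, and the cyanophenyl group stays on C9.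

The paths part at the carbon that receives the boron. On the shift onto the substituted carbon, B3-C9 forms. C7-C6 rises to a double bond, C1-C9 drops to a single bond, and C4-C6 drops to a single bond. C9 ends up holding the boron and the cyanophenyl group at once. The labelled step is `C[B:3](C)[C@@H:7]1[CH:6]=[CH:4][CH:1]=[C:9]1c1ccc(C#N)cc1>>C[B:3](C)[C@:9]1(c2ccc(C#N)cc2)[CH:7]=[CH:6][CH:4]=[CH:1]1`.

On the shift away from the group, B3-C6 forms. C7-C9 rises to a double bond, C4-C6 drops to a single bond, and C1-C9 drops to a single bond. C6 ends up holding the boron and a hydrogen, and C9 keeps its group on a new double bond to C7. The labelled step is `C[B:3](C)[C@H:7]1[CH:6]=[CH:4][CH:1]=[C:9]1c1ccc(C#N)cc1>>C[B:3](C)[C@@H:6]1[CH:7]=[C:9](c2ccc(C#N)cc2)[CH:1]=[CH:4]1`. The reactant drawn here is the mirror image of the reactant drawn above, but the hand is arbitrary: either enantiomer can take either path.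

In what follows, by bond order is meant the Wiberg bond order in the IAO basis, at B3LYP-D3(BJ)/def2-SVP. Three things are open. How far have the breaking bond and the new bond to boron come at each transition state? How high is each barrier? In what do the two transition states differ?

Start with the path towards C9. The optimised structure there has lengths of 1.76 Å for B3-C9 and 1.88 Å for B3-C7 at the transition state of the shift onto the substituted carbon path. The two forming and breaking bonds have made 66% of their change in bond order on average.

Now the path towards C6. The calculation has lengths of 1.76 Å for B3-C6 and 1.82 Å for B3-C7 at the transition state of the shift away from the group path. The two forming and breaking bonds have made 57% of their change in bond order on average.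

With both saddle points in hand, the energies come next: barriers are counted from the reactant at its lowest located minimum; unless something else is named they are given in electronic energy, in the gas phase, at ωB97M-V/def2-TZVP//B3LYP-D3(BJ)/def2-SVP. In the calculation, from the shift away from the group path to the shift onto the substituted carbon path the barrier in electronic energy above the reactant at its lowest located minimum at ωB97M-V/def2-TZVP//B3LYP-D3(BJ)/def2-SVP in the gas phase goes up by 3.4 kcal/mol, from 4.1 kcal/mol to 7.5 kcal/mol. As for the fork, the shift away from the group path is favoured over the shift onto the substituted carbon path, of the paths computed.

What differs at the two saddle points? Take the breaking bond: B3-C7 at the transition state of the shift away from the group path, 1.82 Å, is shorter than that bond at the transition state of the shift onto the substituted carbon path, 1.88 Å. Next comes the mean progress of the two bonds: the mean share of their change in bond order that the two forming and breaking bonds have made at the transition state of the shift away from the group path, 57%, is smaller than that at the transition state of the shift onto the substituted carbon path, 66%.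

Where does each transition state stand on its path? The transition state of the shift onto the substituted carbon path is late, and the transition state of the shift away from the group path is central.

How even is the change of the two bonds on each path? The synchronicity at the transition state of the shift away from the group path, 0.93, and that at the transition state of the shift onto the substituted carbon path, 0.94, are about the same.

What does each shift come to on the product side? The reaction energy in electronic energy between the separate, relaxed molecules of the two sides at ωB97M-V/def2-TZVP//B3LYP-D3(BJ)/def2-SVP in the gas phase on the shift away from the group path, 1.7 kcal/mol, is lower than that on the shift onto the substituted carbon path, 5.7 kcal/mol.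

How do the two barriers stand at the level of the geometries? The barrier in electronic energy above the reactant at its lowest located minimum at B3LYP-D3(BJ)/def2-SVP in the gas phase on the shift away from the group path, 5.3 kcal/mol, is lower than that on the shift onto the substituted carbon path, 9.8 kcal/mol.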